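Question: for the rearrangement `CC(=O)O/[CH:7]=[CH:4]\[CH2:3][O:1][CH:5]=[CH2:8]>>CC(=O)O[C@@H:7]([CH2:8][CH:5]=[O:1])[CH:4]=[CH2:3]`, what does "the barrier" amount to in each kind of energy?

Start from the structures as drawn. In `CC(=O)O/[CH:7]=[CH:4]\[CH2:3][O:1][CH:5]=[CH2:8]` the ether oxygen O1 links the methylene carbon C3 to the vinyl carbon C5, whose partner C8 is a terminal methylene. C3 is bonded to C4, and C4 is doubly bonded to C7, which carries the acetoxy group in a Z arrangement. The bond C8-C7 forms and O1-C3 breaks. C5-O1 rises to a double bond, as does C3-C4. C8-C5 drops to a single bond, and so does C4-C7. The product `CC(=O)O[C@@H:7]([CH2:8][CH:5]=[O:1])[CH:4]=[CH2:3]` is an aldehyde with a terminal alkene, and the acetoxy group now stands on a saturated C7. At the transition state the reacting atoms form a ring of six atoms, a chair.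

The forecaster reasoned that the ester oxygen on C7 should help the transition state and bring the barrier below that of the unsubstituted parent. It also expected the Z geometry to force the acetoxy group into a pseudo-axial place in the chair, which would cancel part of that help. For the reaction energy, the forecaster argued that the new carbonyl group should make the step clearly downhill. It thought that losing the conjugation of the ester oxygen with C4-C7 would trim this release.

A convention comes before any energy: barriers are counted from the reactant at its lowest located minimum; unless something else is named they are given in electronic energy, in the gas phase, at ωB97M-V/def2-TZVP//B3LYP-D3(BJ)/def2-SVP. For the saddle point the calculation finds a barrier of 32.9 kcal/mol in electronic energy above the reactant at its lowest located minimum at ωB97M-V/def2-TZVP//B3LYP-D3(BJ)/def2-SVP in the gas phase. On this number, the blind forecast of 27.0 kcal/mol for the barrier in electronic energy above the reactant at its lowest located minimum at ωB97M-V/def2-TZVP//B3LYP-D3(BJ)/def2-SVP in the gas phase lies 5.9 kcal/mol under the calculated value. The blind forecast of -15.0 kcal/mol for the reaction energy in electronic energy between the separate, relaxed molecules of the two sides at ωB97M-V/def2-TZVP//B3LYP-D3(BJ)/def2-SVP in the gas phase lies 1.9 kcal/mol over the calculated value and counts as a hit.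

Now change the kind of energy, step by step. With the vibrational ground level included, going from electronic energy to electronic energy with zero-point energy at B3LYP-D3(BJ)/def2-SVP in the gas phase lowers the barrier, counted from the reactant at its lowest located minimum, by 1.4 kcal/mol. The thermal terms come next: going from electronic energy to enthalpy at B3LYP-D3(BJ)/def2-SVP in the gas phase lowers the barrier, counted from the reactant at its lowest located minimum, by 2.0 kcal/mol. The same saddle point then stands at a barrier of 30.9 kcal/mol in enthalpy above the reactant at its lowest located minimum at ωB97M-V/def2-TZVP//B3LYP-D3(BJ)/def2-SVP in the gas phase. Adding the entropy term yields a barrier of 33.3 kcal/mol in free energy (harmonic, 1 atm) above the reactant at its lowest located minimum at ωB97M-V/def2-TZVP//B3LYP-D3(BJ)/def2-SVP in the gas phase.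

The treatment of low modes after Grimme places each vibration's entropy between that of a harmonic oscillator and that of a free rotor, closer to the rotor the softer the vibration, while zero-point energy and enthalpy stay harmonic. With this treatment one obtains a barrier of 32.5 kcal/mol in free energy (low modes after Grimme, 1 atm) above the reactant at its lowest located minimum at ωB97M-V/def2-TZVP//B3LYP-D3(BJ)/def2-SVP in the gas phase. Changing the standard state leaves a barrier of 32.5 kcal/mol in free energy (low modes after Grimme, 1 M) above the reactant at its lowest located minimum at ωB97M-V/def2-TZVP//B3LYP-D3(BJ)/def2-SVP in the gas phase.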